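The reaction as drawn is `C/[N+:3]([CH2-:6])=[CH:5]/C#N.C[C:4]#[C:8]Br>>C[N:3]1[CH2:6][C:4](C)=[C:8](Br)[C@H:5]1C#N`. The step drawn here, read from left to right, is a 1,3-dipolar cycloaddition of an azomethine ylide to an alkyne. In the ylide, N3 carries a methyl group and a formal positive charge, and it is bonded to both reacting carbons of that molecule. C5 holds one hydrogen and a cyano group, and it carries the double bond to nitrogen. C6 is a methylene end with a formal negative charge. In the alkyne, C4 bears a methyl group and C8 bears a bromine, with the triple bond between them. Two bonds form: C5-C8 joins the cyano-bearing carbon to the bromine-bearing carbon, and C6-C4 joins the methylene end to the methyl-bearing carbon. The triple bond C8-C4 is a double bond in the product. The carbon-nitrogen double bond of the ylide is a single bond there. The new ring has five atoms: N3, C6, C4, C8 and C5. The product carries no formal charges. C5 is a stereocentre, drawn as one configuration. The zero of every barrier is the separated molecules; nothing was optimised in a solvent model: the gas-phase geometries are kept, and the energy in such a model is computed on them as they are; all barriers rest on electronic energies from B3LYP-D3(BJ)/def2-SVP. This step's barrier stands at 2.7 kcal/mol in the gas phase and at 3.7 kcal/mol in a conductor-like polarizable continuum model of toluene, and the shift is +1.0 kcal/mol. In the class as counted, 142 steps, the shifts centre on a median of +1.4 kcal/mol, with eight of ten inside +1.0 kcal/mol to +1.7 kcal/mol; this step belongs to those counted and lies at the lower edge of that span. When a further step of the class is taken up, its barrier in the gas phase plus 1.4 kcal/mol stands for the one in the conductor-like model of toluene, in most cases within 0.4 kcal/mol (so far does the span reach from its median); the margin speaks of the shift alone and leaves open whether the continuum model is right. This step's barrier by the rule is 2.7 kcal/mol plus 1.4 kcal/mol, which is 4.1 kcal/mol, beside 3.7 kcal/mol computed in the conductor-like model of toluene; the gap, 0.4 kcal/mol, lies inside the margin; the barrier in the gas phase, left as it is, lies 1.0 kcal/mol from the value computed in the conductor-like model of toluene.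

How often such an estimate holds was counted on some computed cases of the class; for further cases it may hold less often.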